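Let us take this case the way the forecaster met it. What could it see? Two structures, the bonds that change, the level, the medium and the question. What could it not see? Any number from the calculation, so keep your hand over the numbers too and read along with me.

Here is the step as drawn: `CC[N-:9]/[N+:8](C)=[N:6]/C.C[CH:1]=[CH2:3]>>CC[N:9]1[N:8](C)[N:6](C)[C@@H:1](C)[CH2:3]1`. As drawn, from left to right, this step is a 1,3-dipolar cycloaddition of an azimine to an alkene. Partner A is `CC[N-:9]/[N+:8](C)=[N:6]/C`, which bears N6, N8 and N9, and partner B is `[CH2:3]=[CH:1]C`, which bears C1 and C3.

Read the structures with me. In partner A three nitrogens stand in a row. N9 carries the ethyl group and the formal negative charge, N8 in the middle carries a methyl group and the formal positive charge, and N6 carries a methyl group and is drawn double to N8. In partner B, C1 carries the methyl group and C3 is the methylene end of the double bond. Which bonds must change? Two bonds form, N6-C1 and N9-C3, and N6-N8 and C1-C3 each drop to a single bond. The product is a five-membered ring of three nitrogens and two carbons. The transition state on this path is exo.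

So what did the forecaster make of all this? It reasoned that the azimine would be a nucleophilic partner, with the negative end N9 holding most of the charge, though that last point is probably mistaken, since N9 and N6 share the negative charge about equally in this nearly symmetric dipole. It judged that propene would be an unactivated alkene and a poor electronic match for such a dipole. The forecaster inferred its barrier from that poor match.

How should the two ends differ? The forecaster expected N9-C3 to be the shorter of the two new bonds at the transition state, and it expected N6-C1 to stay longer at the more substituted carbon. It reasoned that the methyl group on C1 would ease a partial positive charge there, while N9 would supply electrons to C3, though this polarity is probably mistaken, since such donation would push negative charge onto C1. Both new bonds should still be long at the transition state, and the alkene should keep its character there. The forecaster concluded that the transition state would be early.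

Now uncover the calculation. What does the path look like? The path has a single stage, and along the path N9-C3 and N6-C1 change together. Take the bond at the ethyl-bearing end: the saddle point has N9-C3 at 2.15 Å at the transition state, and the forecast of 2.15 Å for N9-C3 is exactly the calculated value and counts as a hit. At the methyl-bearing end of the dipole the optimised structure has N6-C1 at 2.12 Å. The forecast of 2.35 Å for N6-C1 is 0.23 Å longer than the calculated value. Set side by side, N6-C1 at the transition state, 2.12 Å, and N9-C3, 2.15 Å, are about the same. For scale, look at the closed ring: it has N6-C1 at 1.46 Å at the product end of the path and N9-C3 at 1.48 Å.

A note on the next quantity: the charges are IAO charges and the bond orders are of Wiberg's kind, in the IAO basis, at B3LYP-D3(BJ)/def2-SVP. How far have the new bonds come at the saddle point? The transition state shows an N6-C1 bond order of 0.39 at the transition state and an N9-C3 bond order of 0.40. And the bonds inside the partners? There you read an N6-N8 bond order of 1.25, a C1-C3 bond order of 1.50 and an N9-N8 bond order of 1.28. Put on a common scale, on average the two forming bonds stand at 40% of their change in bond order. The blind forecast that the transition state would be early does not hold: the transition state is central.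

What remains is the energy. Unless something else is named, an energy here is an electronic energy at ωB97M-V/def2-TZVP on geometries from B3LYP-D3(BJ)/def2-SVP in the gas phase and a barrier is counted from the complex of the two partners. Start with the price of reshaping the partners: the electronic distortion energy of partner B at B3LYP-D3(BJ)/def2-SVP in the gas phase, 9.3 kcal/mol, is smaller than that of partner A, 20.2 kcal/mol. What do the two give back once they interact? The 20.2 kcal/mol of electronic energy to distort partner A, the 9.3 kcal/mol of electronic energy to distort partner B and the electronic interaction energy of -15.4 kcal/mol between them add up to the barrier of 14.1 kcal/mol in electronic energy above the separated molecules at B3LYP-D3(BJ)/def2-SVP in the gas phase. The step as a whole comes with a reaction energy of -30.4 kcal/mol at ωB97M-V/def2-TZVP//B3LYP-D3(BJ)/def2-SVP in the gas phase, in electronic energy, between the minima at the two ends of the path. Last, how high is the climb from the complex of the two partners? The calculation arrives at a barrier of 21.6 kcal/mol at ωB97M-V/def2-TZVP//B3LYP-D3(BJ)/def2-SVP in the gas phase, in electronic energy, above the complex of the two partners. The blind forecast of 17.0 kcal/mol for the barrier in electronic energy above the complex of the two partners at ωB97M-V/def2-TZVP//B3LYP-D3(BJ)/def2-SVP in the gas phase lies 4.6 kcal/mol under the calculated value.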